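What could the forecaster see, and what not? The forecaster saw the drawn structures and the bonds that change, and it saw no number from any calculation. The step as drawn is `C[S@:6](=[O:5])[C:7](C)(C)[CH2:4]CC=O>>C[S:6][OH:5].C[C:7](C)=[CH:4]CC=O`. As drawn, from left to right, this step is a sulfoxide syn elimination. S6 carries a methyl group and O5, and it is bound to C7. C7 bears two methyl groups and is bound to C4, which carries H4 and a chain ending in an aldehyde group. H4-O5 forms, H4-C4 breaks and C7-S6 breaks, C4-C7 gains double-bond character, and the drawn S6-O5 double bond becomes a single bond.

The forecaster reasoned that O5 would reach over to take H4 from C4 while C7-S6 broke in the same motion. It reasoned that C7 would develop partial positive character, and that its two methyl groups would stabilise it. It judged that H4 would gain no special acidity from the methylene next to C4. The forecaster expected the tertiary C7 to bring the barrier below that of a simple secondary case. It expected C7-S6 to be stretched beyond its normal length yet not severed. The forecaster pictured H4 roughly midway between C4 and O5, with the new bond to O5 still long. It concluded that the two events would be fairly synchronous, and that the transition state would be central.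

What has to be known first is how far the heavy atoms have parted. The calculation starts from a C7-S6 distance of 1.94 Å at the reactant end of the path and arrives at a C7-S6 distance of 2.49 Å at the transition state. The forecast of 2.30 Å for C7-S6 came out 0.19 Å too short.

And the hydrogen in motion? It begins with an H4-C4 distance of 1.10 Å at the reactant end of the path and passes through an H4-C4 distance of 1.32 Å at the transition state. The partner on the other side shows an H4-O5 distance of 1.29 Å. The forecast of 1.35 Å for H4-O5 came out 0.06 Å too long, which counts as a hit. The path closes with an H4-O5 distance of 0.97 Å at the product end of the path. How do H4 and S6 stand to each other across C4-C7? The optimised structure has an angle H4-C4-C7-S6 of 5° at the transition state.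

What does all this cost? The setting, unless another is named: electronic energy, ωB97M-V/def2-TZVP//B3LYP-D3(BJ)/def2-SVP, the gas phase, with a barrier measured from the minimum at the reactant end of the path. On the height of the climb, the barrier in electronic energy above the minimum at the reactant end of the path in the gas phase, always with the saddle point and the minima on both sides as optimised at B3LYP-D3(BJ)/def2-SVP, comes to 19.5 kcal/mol at B3LYP-D3(BJ)/def2-SVP, 21.5 kcal/mol at B3LYP/6-31G(d), 27.4 kcal/mol at M06-2X/6-31G(d), 26.3 kcal/mol at PBE0-D3(BJ)/def2-TZVP and 30.5 kcal/mol at ωB97M-V/def2-TZVP. The blind forecast of 27.0 kcal/mol for the barrier in electronic energy above the minimum at the reactant end of the path at ωB97M-V/def2-TZVP//B3LYP-D3(BJ)/def2-SVP in the gas phase came out 3.5 kcal/mol too low. What lies on the far side of the saddle? The step ends with a reaction energy that comes to 6.1 kcal/mol between the minima at the two ends of the path, in electronic energy at ωB97M-V/def2-TZVP//B3LYP-D3(BJ)/def2-SVP in the gas phase. Does a continuum medium move the height? Going from the gas phase to a conductor-like polarizable continuum model of acetonitrile at B3LYP-D3(BJ)/def2-SVP, in electronic energy, raises the barrier, counted from the reactant at its lowest located minimum, by 2.0 kcal/mol. Beside that, going from the gas phase to the SMD (solvation model based on density) continuum model of toluene at B3LYP-D3(BJ)/def2-SVP, in electronic energy, moves the barrier, counted from the reactant at its lowest located minimum, by 0.2 kcal/mol: the two values count as about the same.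

What remains to be known is how far each bond has come. The bond orders are of Wiberg's kind, in the IAO basis and the charges are IAO charges, at B3LYP-D3(BJ)/def2-SVP. The sulfur end of the molecule comes first, with 0.97 e on S6 at the reactant end of the path and 0.58 e on S6 at the transition state. Its oxygen partner has -0.87 e on O5 at the reactant end of the path and -0.71 e on O5 at the transition state. The saddle point carries H4-O5 with a bond order of 0.40 and H4-C4 with a bond order of 0.49. The remaining pair stands at C7-S6 with a bond order of 0.36 and C4-C7 with a bond order of 1.31. Measured as progress, H4-O5 stands at 48% of its change in bond order. H4-C4 stands at 50% of its change in bond order. C7-S6 stands at 54% of its change in bond order. On average the three forming and breaking bonds stand at 51% of their change in bond order, with a synchronicity of 0.97 at the transition state. The blind forecast that the transition state would be central holds: this is a central transition state.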